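`CO/[CH:4]=[N:9]/[CH3:6]`

Two bonds break and one forms in this step. C4-H4 breaks, C6-H6 breaks, and the new bond H4-H6 forms. Written out with its labels, the step is `CO/[CH:4]=[N:9]/[CH3:6]>>CO[C-:4]=[N+:9]=[CH2:6].[H][H]`.

What does the reactant look like? In `CO/[CH:4]=[N:9]/[CH3:6]` the carbon C4 carries a methoxy group and the hydrogen H4, and it is doubly bonded to N9. On the other side of N9 stands the methyl carbon C6, which holds H6 among its three hydrogens. H4 and H6 are thus on the two carbons that flank the nitrogen.

What is left when both hydrogens have gone? They leave as `[H][H]`. The rest is `CO[C-:4]=[N+:9]=[CH2:6]`, drawn with a negative formal charge on C4, a positive one on N9, and double bonds from N9 to both carbons. N9-C6, single in the reactant, rises to a double bond.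

On which structures do the energies stand? One saddle point and the two minima at the ends of its path were optimised once, and each further level was applied as a single point to these structures. As for the convention, the level is B3LYP-D3(BJ)/def2-SVP in the gas phase and the energies are given in electronic energy, unless something else is named; a barrier is counted from the minimum at the reactant end of the path.

How high is the saddle point above the reactant, and what does each level make of it? According to the calculation, with the saddle point and the minima on both sides kept as optimised at B3LYP-D3(BJ)/def2-SVP, the barrier in electronic energy above the minimum at the reactant end of the path in the gas phase comes to 79.0 kcal/mol at B3LYP-D3(BJ)/def2-SVP, 86.1 kcal/mol at M06-2X/def2-TZVP and 85.9 kcal/mol at ωB97M-V/def2-TZVP.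

What does the step cost from end to end? At the geometry's own level the calculation finds a reaction energy in electronic energy between the minima at the two ends of the path at B3LYP-D3(BJ)/def2-SVP in the gas phase that comes to 67.9 kcal/mol. The next level in the series yields a reaction energy in electronic energy between the minima at the two ends of the path at M06-2X/def2-TZVP//B3LYP-D3(BJ)/def2-SVP in the gas phase that comes to 71.0 kcal/mol. The third level comes out with a reaction energy in electronic energy between the minima at the two ends of the path at ωB97M-V/def2-TZVP//B3LYP-D3(BJ)/def2-SVP in the gas phase that comes to 72.5 kcal/mol.

How does each of the two single-point barriers stand against that of the geometry's own level? For this saddle point, in electronic energy in the gas phase, the change from B3LYP-D3(BJ)/def2-SVP to M06-2X/def2-TZVP//B3LYP-D3(BJ)/def2-SVP raises the barrier, counted from the minimum at the reactant end of the path, by 7.1 kcal/mol. For the remaining level, in electronic energy in the gas phase, the change from B3LYP-D3(BJ)/def2-SVP to ωB97M-V/def2-TZVP//B3LYP-D3(BJ)/def2-SVP raises the barrier, counted from the minimum at the reactant end of the path, by 6.9 kcal/mol.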